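Reading the drawing, I start with the groups. In `FC(F)(F)[C:1]#[N+:4][S-:6]` a trifluoromethyl group hangs on C1, N4 is the next atom along the chain, and S6 stands at the open end with its negative formal charge. In `COC[C:5](c1ncco1)=[O:7]` the carbonyl carbon C5 carries a methoxymethyl group on one side and an oxazole ring on the other, and O7 is double-bonded to it. The product as drawn is `COC[C@:5]1(c2ncco2)[S:6][N:4]=[C:1](C(F)(F)F)[O:7]1`, and it holds a five-membered ring. Two bonds form: C1-O7 and S6-C5. O7-C5 drops to a single bond, and C1-N4 drops from a triple to a double bond.

The step drawn here, read from left to right, is a 1,3-dipolar cycloaddition of a nitrile sulfide to a carbonyl group.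

Now the questions a synthetic chemist brings to this. How high is the climb from the two molecules to the saddle point? And since one saddle point can be quoted as several correct figures, what does each figure stand for?

The ground rules come before any number: barriers are counted from the separated molecules; unless something else is named they are given in electronic energy, in the gas phase, at ωB97M-V/def2-TZVP//B3LYP-D3(BJ)/def2-SVP. On that footing the calculation gives a barrier in electronic energy above the separated molecules at ωB97M-V/def2-TZVP//B3LYP-D3(BJ)/def2-SVP in the gas phase that comes to 4.6 kcal/mol. That is the plain starting figure, and each of the others builds on the same structures.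

The vibrations enter next, and the zero-point correction brings us to a barrier in electronic energy with zero-point energy above the separated molecules at ωB97M-V/def2-TZVP//B3LYP-D3(BJ)/def2-SVP in the gas phase that comes to 5.2 kcal/mol. Enthalpy is the following entry, with a barrier in enthalpy above the separated molecules at ωB97M-V/def2-TZVP//B3LYP-D3(BJ)/def2-SVP in the gas phase that comes to 5.0 kcal/mol.

Next comes the figure that rate theory turns into a rate constant: the cost of reaching the saddle point with heat and molecular motion at a set temperature counted in. With every vibration taken as harmonic, the step has a barrier in free energy (harmonic, 1 atm) above the separated molecules at ωB97M-V/def2-TZVP//B3LYP-D3(BJ)/def2-SVP in the gas phase that comes to 18.4 kcal/mol. Put as a shift, going from electronic energy to free energy (harmonic, 1 atm) at B3LYP-D3(BJ)/def2-SVP in the gas phase raises the barrier, counted from the separated molecules, by 13.8 kcal/mol.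

The treatment of the low modes is the next choice, and here the calculation arrives at a barrier in free energy (low modes after Grimme, 1 atm) above the separated molecules at ωB97M-V/def2-TZVP//B3LYP-D3(BJ)/def2-SVP in the gas phase that comes to 19.0 kcal/mol.

The standard state is the remaining choice. The harmonic treatment then gives a barrier in free energy (harmonic, 1 M) above the separated molecules at ωB97M-V/def2-TZVP//B3LYP-D3(BJ)/def2-SVP in the gas phase that comes to 16.5 kcal/mol. The Grimme treatment gives a barrier in free energy (low modes after Grimme, 1 M) above the separated molecules at ωB97M-V/def2-TZVP//B3LYP-D3(BJ)/def2-SVP in the gas phase that comes to 17.1 kcal/mol.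

That leaves the ring itself, where the path ends. The step has a reaction energy of -40.6 kcal/mol in electronic energy between the minima at the two ends of the path at ωB97M-V/def2-TZVP//B3LYP-D3(BJ)/def2-SVP in the gas phase. The geometry level reports a reaction energy of -28.6 kcal/mol in electronic energy between the minima at the two ends of the path at B3LYP-D3(BJ)/def2-SVP in the gas phase.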